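The bonds that have to be made and broken can be read from the labelled atoms of `O=[c:3]1[o:7][c:5](-c2ccccc2)[n:9][n:8]1-c1cccc(Cl)c1>>O=[C:3]=[O:7].Clc1cccc([N-:8][N+:9]#[C:5]c2ccccc2)c1`. As drawn, from left to right, this step is a loss of carbon dioxide from a 1,3,4-oxadiazol-2(3H)-one to a nitrile imine. Two bonds break, C5-O7 and N8-C3, and both lie in the same ring. The reactant is one neutral molecule built on a five-membered ring of two carbons, two nitrogens and one oxygen. In ring order, C3 is bonded to O7, O7 to C5, C5 to N9, N9 to N8, and N8 to C3 again. C3 is a carbonyl carbon: outside the ring it bears a double-bonded oxygen that carries no label, and inside the ring it is bonded to O7 and N8. C5 carries a phenyl group and, as the ring is drawn, a double bond to N9. N8 carries a meta-chlorophenyl group, while N9 bears no substituent. Cutting C5-O7 and N8-C3 divides the ring atoms into two fragments: C3 with O7 and the carbonyl oxygen on one side, and C5 with N9 and N8 on the other. The bond between the two nitrogens stays in place and holds the second fragment together. Two further bonds change their order within these fragments: C3-O7 rises to a double bond, and C5-N9 rises to a triple bond. No bond forms between atoms that were apart in the reactant. The phenyl ring, the chlorine-bearing ring and the chlorine itself are untouched by these changes. What is new on the right is carbon dioxide, in which C3 bears two double-bonded oxygens, and a neutral open chain, the nitrile imine. In that chain C5 bears the phenyl group and a triple bond to N9, N9 bears a formal positive charge, and N8, with its meta-chlorophenyl group, bears a formal negative charge.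

Counted from the reactant at its lowest located minimum; in this class one molecule passes through the saddle point; all at B3LYP-D3(BJ)/def2-SVP, geometries and harmonic frequencies too, as an ideal gas at 298.15 K and 1 atm. The Gibbs free energy of activation is the electronic barrier plus the changes in zero-point energy and thermal enthalpy, plus the entropy term, which is minus the temperature times the change in entropy. The barrier goes from 53.2 kcal/mol in electronic energy to 48.1 kcal/mol in free energy: by -5.1 kcal/mol. By itself the entropy term is -2.6 kcal/mol: on one molecule's way to the saddle point, translation and nearly all rotation stay as they were. 83 reactions counted for the class: a median correction of -5.0 kcal/mol, four in five between -5.7 kcal/mol and -4.2 kcal/mol; here it lies inside that range. What to try on a further reaction of the class: take off 5.0 kcal/mol, allow a margin of 0.8 kcal/mol; at least four cases in five stayed inside that. 53.2 kcal/mol less 5.0 kcal/mol leaves 48.2 kcal/mol; computed: 48.1 kcal/mol; the gap, 0.1 kcal/mol, lies inside the margin.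

How often such an estimate holds was counted on some computed cases of the class; for further cases it may hold less often.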